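`N#CC[C:5]#[N+:3][S-:2].C[C:4](C)=[CH:1]CC#N>>C[C:4]1(C)[S:2][N:3]=[C:5](CC#N)[C@H:1]1CC#N`

`FC(F)[C:5]#[N+:3][S-:2].C[C:4](C)=[CH:1]CC#N>>C[C:4]1(C)[S:2][N:3]=[C:5](C(F)F)[C@H:1]1CC#N`

One class holds both reactions shown: taken from left to right as drawn, either one is a 1,3-dipolar cycloaddition of a nitrile sulfide to an alkene.

Same in both the cyanomethyl member and the difluoromethyl member: the alkene on the left-hand side, with C1 double-bonded to C4, two methyl groups on C4, and on C1 a methylene carrying a cyano group. Its partner on the left is a chain of three atoms: C5 triple-bonded to N3 and N3 bonded to S2, with a formal plus on N3 and a formal minus on S2. The right-hand side is one molecule with a five-membered ring. Its ring atoms are C4, S2, N3, C5 and C1. Two bonds are new there: C5-C1 and S2-C4. C1-C4 drops to a single bond. C5-N3 is drawn triple on the left and double on the right.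

Now the one change: the group on C5. In the cyanomethyl member it is a methylene carrying a cyano group, the same group that C1 carries in both; keep the two apart. In the difluoromethyl member it is a carbon with two fluorines and one hydrogen. Either way the group sits directly on C5, an atom whose bonds change, on both sides of the reaction.

Lower means further towards the negative; at 1.0 kcal/mol or less apart, two reaction energies are too close to call; the four reaction energies are computed at B3LYP-D3(BJ)/def2-SVP for the gas phase; reactants and products keep the structures optimised at B3LYP-D3(BJ)/def2-SVP, where their harmonic frequencies are computed as well; right-hand side less left-hand side, taken between the separate, relaxed molecules of the two sides: that is either member's reaction energy; a molecule's zero-point-corrected energy takes in, beside the electronic energy, the energy that its harmonic vibrations keep at absolute zero.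

The cyanomethyl member has a reaction energy of -50.3 kcal/mol in electronic energy, the difluoromethyl member one of -53.6 kcal/mol: a difference of 3.3 kcal/mol, and the difluoromethyl member lies lower.

In the zero-point-corrected energy the reaction energy of the cyanomethyl member is -46.3 kcal/mol and that of the difluoromethyl member -49.5 kcal/mol, so that the difluoromethyl member lies 3.2 kcal/mol lower.

Run the difluoromethyl member's reaction forwards and the cyanomethyl member's backwards, on paper: the energy of that exchange is the difluoromethyl member's reaction energy less the cyanomethyl member's.

The shifts from electronic energy to the zero-point-corrected energy are +4.0 kcal/mol (the cyanomethyl member) and +4.1 kcal/mol (the difluoromethyl member); that takes the difference from -3.3 kcal/mol to -3.2 kcal/mol: a change of 0.1 kcal/mol.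

The count for this class covers 1,131 pairs built from 621 reactions: this change of the kind of energy shifts a reaction energy by 3.9 kcal/mol and the difference within a pair by 0.3 kcal/mol, median sizes; in eight pairs out of ten the difference changes by at most 0.7 kcal/mol; of 879 pairs with a lower member in electronic energy, that member is still the lower in the zero-point-corrected energy in 833, the other one in none, and the call is too close in 46; this pair is part of that count.

On a further pair from this class, the difference in electronic energy serves as the estimate in the zero-point-corrected energy, to within 0.7 kcal/mol eight times out of ten; in 833 of the 879 ranked pairs the lower member stays the same; the 0.3 kcal/mol of a difference compares with 3.9 kcal/mol for a reaction energy on its own: at least double; what is measured is the change of the kind of energy, not the error of the harmonic treatment.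

Held against that rule, this pair's difference changes by 0.1 kcal/mol, within the rule's 0.7 kcal/mol; and the difluoromethyl member keeps the lower reaction energy from electronic energy to the zero-point-corrected energy.

How often such an estimate holds was counted on some computed cases of the class; for further cases it may hold less often.

With the geometries unchanged, a better level, ωB97M-V/def2-TZVP, gives electronic reaction energies of -57.8 kcal/mol for the cyanomethyl member and -60.6 kcal/mol for the difluoromethyl member.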